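The step as drawn: `c1cc2cc(NC(=O)c3[c:8](nn4c3cccc4)[O-:2])ccc2[nH]1.[CH3:3][Cl:5]>>c1ccc2n(n[c:8]([O:2][CH3:3])c2C(Nc2ccc3[nH]ccc3c2)=O)c1.[Cl-:5]`. The substrate has a five-membered ring fused to a six-membered ring, and the five-membered ring holds two adjacent nitrogens. C8 is the ring carbon bonded to one of these nitrogens, and O2, the anionic oxygen of the substrate, sits on C8. The ring carbon on the other side of C8 carries the amide group, whose nitrogen bears a second fused ring system. That amide group and the ring system beyond it are drawn the same on both sides of the arrow. On the other partner, C3 carries three hydrogens and Cl5. Comparing the two sides, O2-C3 forms and C3-Cl5 breaks. In the product, O2 is bonded to both C8 and C3, and chloride stands apart as the anion. The drawing shows an SN2 attack on an alkyl halide by an aryloxide.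

Wiberg bond orders and charges were taken from GFN2-xTB. How long are O2-C3 and C3-Cl5 in the transition state, and how much bonding does each carry there? The optimised structure has lengths of 1.98 Å for O2-C3 and 2.28 Å for C3-Cl5 at the saddle point. For comparison, the computation gives a C3-Cl5 distance of 1.81 Å at the path's reactant end and an O2-C3 distance of 1.46 Å at the path's product end. Around C3, the bonding comes to a bond order of 0.38 for O2-C3 at the saddle point and a bond order of 0.50 for C3-Cl5. What about the bond that joins the reacting oxygen to its ring? Computed, the substrate side shows a bond order of 1.32 for C8-O2. Which partner gives electrons? The substrate has given up charge at the transition state, and the chloromethane has taken up charge at the transition state.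

How high is the climb to this structure? The energies and structures were produced by a neural network potential named OrbMol v2. Barriers count from the two partners' complex, in gas-phase free energy (298 K and 1 atm, low modes treated after Grimme), except where stated. The step faces a barrier that comes to 19.2 kcal/mol. The path began from a single starting conformer. The potential approximates ωB97M-V in def2-TZVPD.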